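Two reactions open this case: the cyclobutyl member, `C=C/[CH:2]=[C:5](C1CCC1)\[CH:9]=[CH:8]/[CH3:7]>>C=C[CH2:2]/[C:5](C1CCC1)=[CH:9]\[CH:8]=[CH2:7]`, and the ethyl member, `C=C/[CH:2]=[C:5](CC)\[CH:9]=[CH:8]/[CH3:7]>>C=C[CH2:2]/[C:5](CC)=[CH:9]\[CH:8]=[CH2:7]`.

Read from left to right, both reactions drawn here are of one class: each is a [1,5]-sigmatropic hydrogen shift.

What stays the same in both reactions is the carbon chain and the hydrogen that shifts along it. In the cyclobutyl member and the ethyl member alike, the reactant is a triene on a chain of seven carbons: a vinyl group stands on C2, C5-C2 and C8-C9 are drawn double, C9-C5 and C7-C8 are drawn single, and C7 is a methyl end that carries H7. The new bond is H7-C2, and H7-C7 breaks. Along the stretch between these two carbons, C7-C8 rises to a double bond, C8-C9 drops to a single bond, C9-C5 rises to a double bond, and C5-C2 drops to a single bond. The one group that is changed stands on C5: a cyclobutyl group in the cyclobutyl member, an ethyl group in the ethyl member. C5 forms and breaks no bond as drawn; it is directly bonded to C2, the atom that receives H7, and lies three bonds from C7. The cyclobutyl group is a four-membered carbon ring joined through one ring atom; the ethyl group is an open chain of two carbons. Each product is again a triene on the seven-carbon chain, with C2 as a methylene between the vinyl group and a diene that ends in a methylene at C7.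

No structure is optimised anew for either level: the geometries are those of B3LYP-D3(BJ)/def2-SVP; which barrier is the lower is said only for gaps over 1.0 kcal/mol; the two barriers have the same kind of zero: the reactant at its lowest located minimum; the kind of energy and the medium stay the same throughout: electronic energy, in the gas phase.

At M06-2X/def2-TZVP, the cyclobutyl member has a barrier of 42.9 kcal/mol and the ethyl member one of 41.5 kcal/mol; the gap is 1.4 kcal/mol, and the lower barrier is the ethyl member's.

For the cyclobutyl member the barrier at ωB97M-V/def2-TZVP is 42.5 kcal/mol, for the ethyl member it is 41.3 kcal/mol; the ethyl member's is the lower by 1.2 kcal/mol.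

The cyclobutyl member's barrier moves by -0.4 kcal/mol from M06-2X/def2-TZVP to ωB97M-V/def2-TZVP, the ethyl member's by -0.2 kcal/mol; the gap, the ethyl member's barrier less the cyclobutyl member's, goes from -1.4 kcal/mol to -1.2 kcal/mol: a move of 0.2 kcal/mol.

With 155 pairs of 114 reactions of this class counted, a single barrier moves by a median of 0.2 kcal/mol, the gap of a pair by a median of 0.2 kcal/mol, signs left aside; eight of ten gaps stay within 0.4 kcal/mol; among the 61 pairs with a called gap at M06-2X/def2-TZVP the order is the same at ωB97M-V/def2-TZVP for 56, the other way round for none and too close to call for 5; the count takes in this pair too.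

When a further pair of the class is taken up, take the gap at M06-2X/def2-TZVP as the estimate of the gap at ωB97M-V/def2-TZVP, usually to within 0.4 kcal/mol; a single barrier moves no further here than a gap: 0.2 kcal/mol in the median against 0.2 kcal/mol; how true either level is lies outside these numbers.

Here the gap moves by 0.2 kcal/mol, which is within the allowance of 0.4 kcal/mol; and the order stands: the lower barrier is the ethyl member's at M06-2X/def2-TZVP and at ωB97M-V/def2-TZVP.

How often such an estimate holds was counted on some computed cases of the class; for further cases it may hold less often.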